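Question: for the step `C[N+:9](C)([CH2:3][CH3:7])[O-:4]>>[CH2:7]=[CH2:3].C[N:9](C)[OH:4]`, how high is the barrier, and how does that number move when the same structures are taken to other levels of theory?

Answer. Start with the reactant `C[N+:9](C)([CH2:3][CH3:7])[O-:4]` as drawn. N9 carries a formal positive charge and four substituents: two methyl groups, the ethyl group through C3, and O4, which carries the formal negative charge. C3 is a methylene carbon, and its neighbour C7 is the methyl end of the ethyl group, which holds H7. On the product side stand `[CH2:7]=[CH2:3]` and `C[N:9](C)[OH:4]`. In the second of these O4 is still joined to N9 and now bears the former H7, and both formal charges are gone.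

Reading the two sides against each other gives the changes. The H7-O4 bond forms, the H7-C7 bond breaks, the C3-N9 bond breaks, and C7-C3 rises to a double bond. At the saddle point the reacting atoms O4, N9, C3, C7 and H7 form a ring of five atoms.

What does this elimination cost, and what does each level say about it? An energy needs a convention: the level is B3LYP-D3(BJ)/def2-SVP in the gas phase and the energies are given in electronic energy, unless something else is named; a barrier is counted from the reactant at its lowest located minimum. The saddle point and the minima on both sides were optimised at that level, and the other levels are single points on those structures. For the climb, the calculation gives the following: keeping the structures of the saddle point and of the minima on both sides as B3LYP-D3(BJ)/def2-SVP gave them, the barrier in electronic energy above the reactant at its lowest located minimum in the gas phase is 19.6 kcal/mol at B3LYP-D3(BJ)/def2-SVP, 28.6 kcal/mol at M06-2X/def2-TZVP and 23.5 kcal/mol at ωB97M-V/def2-SVP.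

How does each of the other two levels stand against the geometry's own? Taking them one by one, set against B3LYP-D3(BJ)/def2-SVP, M06-2X/def2-TZVP//B3LYP-D3(BJ)/def2-SVP raises the barrier, counted from the reactant at its lowest located minimum, by 9.0 kcal/mol, both in electronic energy in the gas phase. For the other one, set against B3LYP-D3(BJ)/def2-SVP, ωB97M-V/def2-SVP//B3LYP-D3(BJ)/def2-SVP raises the barrier, counted from the reactant at its lowest located minimum, by 3.9 kcal/mol, both in electronic energy in the gas phase.

What about the energy of the step as a whole? At the geometry's own level the calculation gives a 9.3 kcal/mol reaction energy in electronic energy between the separate, relaxed molecules of the two sides at B3LYP-D3(BJ)/def2-SVP in the gas phase. Next comes a 10.7 kcal/mol reaction energy in electronic energy between the separate, relaxed molecules of the two sides at M06-2X/def2-TZVP//B3LYP-D3(BJ)/def2-SVP in the gas phase. The remaining level yields a 9.6 kcal/mol reaction energy in electronic energy between the separate, relaxed molecules of the two sides at ωB97M-V/def2-SVP//B3LYP-D3(BJ)/def2-SVP in the gas phase.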